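`CN(C)C(=O)[CH:7]=[N+:1]=[N-:6].c1cc(C[C:8]#[CH:9])co1`

Both reactions start from the same alkyne, `C#CCc1ccoc1`, and from a diazo compound whose chain runs C7, N1, N6. The reaction of the dimethylcarbamoyl member is drawn as `CN(C)C(=O)[CH:7]=[N+:1]=[N-:6].c1cc(C[C:8]#[CH:9])co1>>CN(C)C(=O)[C@@H:7]1[N:1]=[N:6][C:8](Cc2ccoc2)=[CH:9]1`. Two bonds form, C7-C9 and N6-C8, and the atoms C7, N1, N6, C8 and C9 close a ring of five atoms, while C7-N1 drops to a single bond and C8-C9 to a double bond. The furan ring and its methylene link stay untouched in both reactions.

One thing differs, the group on C7: the dimethylcarbamoyl member starts from `CN(C)C(=O)[CH:7]=[N+:1]=[N-:6]`, the 4-chlorophenyl member from `[N-:6]=[N+:1]=[CH:7]c1ccc(Cl)cc1`. The varied group sits directly on C7, an atom that gains a bond, and N6 lies two bonds away from C7. What does this exchange do to the barrier? Does it reach only C7-C9, at the carbon that bears the group, or also N6-C8, at the other end of the diazo unit?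

Energies are given in electronic energy at ωB97M-V/def2-TZVP//B3LYP-D3(BJ)/def2-SVP in the gas phase and a barrier is counted from the separated molecules, unless something else is named. In the calculation, from the dimethylcarbamoyl member to the 4-chlorophenyl member the barrier in electronic energy above the separated molecules at ωB97M-V/def2-TZVP//B3LYP-D3(BJ)/def2-SVP in the gas phase goes down by 3.2 kcal/mol, from 19.4 kcal/mol to 16.2 kcal/mol.

Now to the transition state of each member, where the reacting atoms form a ring of five atoms. How long is C7-C9, the bond at the carbon that carries the group? The optimised structures have a C7-C9 distance of 2.20 Å at the transition state of the dimethylcarbamoyl member and a C7-C9 distance of 2.23 Å at the transition state of the 4-chlorophenyl member. And N6-C8, at the other end of the diazo unit? Here N6-C8 at the transition state of the dimethylcarbamoyl member, 2.24 Å, is shorter than that bond at the transition state of the 4-chlorophenyl member, 2.31 Å.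

How far have the two new bonds come? Progress is read from bond orders: by bond order is meant the Wiberg bond order in the IAO basis, at B3LYP-D3(BJ)/def2-SVP. Set side by side, the two members are about the same in the share of its change in bond order that C7-C9 has made and the share of its change in bond order that N6-C8 has made, all at the transition state. As for the position on the path, the transition state is early in both members.

The step ends in the ring products, `CN(C)C(=O)[C@H]1C=C(Cc2ccoc2)N=N1` for the dimethylcarbamoyl member and `Clc1ccc([C@@H]2C=C(Cc3ccoc3)N=N2)cc1` for the 4-chlorophenyl member. For the whole step, the reaction energy in electronic energy between the separate, relaxed molecules of the two sides at ωB97M-V/def2-TZVP//B3LYP-D3(BJ)/def2-SVP in the gas phase for the 4-chlorophenyl member, -54.7 kcal/mol, is lower than that for the dimethylcarbamoyl member, -51.7 kcal/mol.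

Does the barrier go along with the N6-C8 distance at the transition state?

In this pair the lower barrier in electronic energy above the separated molecules at ωB97M-V/def2-TZVP//B3LYP-D3(BJ)/def2-SVP in the gas phase goes with the longer N6-C8 distance at the transition state.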